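Student: How does the nitrile oxide get joined to the six-membered ring in this reaction, and what happens along the path: `N#C[C:6]#[N+:4][O-:3].CS[C:5]1=[CH:2]C(=O)C=CC1=O>>CS[C@:5]12C(=O)C=CC(=O)[C@H:2]1[C:6](C#N)=[N:4][O:3]2`?

Tutor: Let us begin with the bonds that have to be made and broken. C6-C2 forms and O3-C5 forms: those are the two new bonds. Nothing on the drawing breaks outright. C2-C5 drops to a single bond. C6-N4 is drawn triple on the left side and double on the right side.

Now take the partners one at a time. In `N#C[C:6]#[N+:4][O-:3]`, a chain runs from the cyano group through C6 to N4 and on to O3; N4 bears the formal positive charge and O3 the formal negative charge. In `CS[C:5]1=[CH:2]C(=O)C=CC1=O`, a six-membered ring holds two carbonyl groups and two carbon-carbon double bonds, and C2-C5 is one of those double bonds. C5 carries the methylthio group and C2 carries a hydrogen.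

On the right side, O3 is bonded to C5 and C6 is bonded to C2, so C2, C5, O3, N4 and C6 make up a new ring of five atoms. That ring shares C2-C5 with the six-membered ring. C5 keeps its methylthio group, C2 its hydrogen and C6 its cyano group.

The step drawn here, read from left to right, is a 1,3-dipolar cycloaddition of a nitrile oxide to an alkene.

That much can be read from the drawing, and the rest takes a calculation. Unless something else is named, an energy here is an electronic energy at B3LYP-D3(BJ)/def2-SVP in the gas phase and a barrier is counted from the complex of the two partners. For the bonds, by bond order is meant the Wiberg bond order in the IAO basis.

Watch the atom pairs C6 with C2 and O3 with C5 along the path. In the calculation, at 2% of the stretch of the path in which the bonds change, the electronic energy at B3LYP-D3(BJ)/def2-SVP in the gas phase is 7.7 kcal/mol above the complex of the two partners, with C6-C2 at 2.49 Å (bond order 0.07), O3-C5 at 2.69 Å (0.04).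

Where does the transition state lie? 22% of the stretch of the path in which the bonds change lies before the transition state. Early or late is judged here by the bond orders: on average the two forming bonds have come 23% of their way at the transition state (early under 40%, late over 60%), which makes it early; the place on the way, in per cent of the stretch, is a second measure. The climb to this transition state comes out as a barrier that comes to 12.1 kcal/mol above the complex of the two partners, in electronic energy at B3LYP-D3(BJ)/def2-SVP in the gas phase. Beside it stands a barrier that comes to 14.7 kcal/mol above the complex of the two partners, in electronic energy at ωB97M-V/def2-TZVP//B3LYP-D3(BJ)/def2-SVP in the gas phase.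

Which of the two new bonds has come further at that point? C6-C2 is further along than O3-C5 at the transition state.

Do C6-C2 and O3-C5 change together, or one after the other? Along the path C6-C2 changes before O3-C5. C6-C2 has made half of its change by 32% of the stretch of the path in which the bonds change, and O3-C5 has made half of its change by 69% of that stretch. The path has a single stage.

Now look at C6-C2 and O3-C5 once more. Then at 50% of the stretch of the path in which the bonds change, the electronic energy at B3LYP-D3(BJ)/def2-SVP in the gas phase is 0.1 kcal/mol above the complex of the two partners, with C6-C2 at 1.71 Å (bond order 0.78), O3-C5 at 2.32 Å (0.30). From the point at 50% of that stretch the energy has 24.7 kcal/mol yet to fall to the minimum at the product end of the path. The calculation finds a reaction energy of -24.6 kcal/mol between the minima at the two ends of the path, in electronic energy at B3LYP-D3(BJ)/def2-SVP in the gas phase. B3LYP-D3(BJ)/def2-SVP puts this step's reaction energy too high: on the same geometries ωB97M-V/def2-TZVP gives -37.6 kcal/mol.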